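The nitrile imine `CC[C:1]#[N+:9][N-:8]C` has an ethyl group on its carbon end C1 and a methyl group on its nitrogen end N8, with N9 between them; as drawn, N9 bears the formal positive charge and N8 the formal negative charge. The enol ether `CCO[C:5](C)=[CH2:3]` has a bare methylene end, C3, while C5 bears both a methyl group and an ethoxy group.

Two orientations can join these molecules. The substituted carbon at nitrogen path is `CC[C:1]#[N+:9][N-:8]C.CCO[C:5](C)=[CH2:3]>>CCO[C@:5]1(C)[N:8](C)[N:9]=[C:1](CC)[CH2:3]1`: C1-C3 and N8-C5 form, giving `CCO[C@@]1(C)CC(CC)=NN1C`. The substituted carbon at carbon path is `CC[C:1]#[N+:9][N-:8]C.CCO[C:5](C)=[CH2:3]>>CCO[C@:5]1(C)[C:1](CC)=[N:9][N:8](C)[CH2:3]1`: C1-C5 and N8-C3 form, giving `CCO[C@@:5]1(C)[CH2:3][N:8](C)[N:9]=[C:1]1CC`. Both products hold a five-membered ring, and in each C3-C5 drops to a single bond and C1-N9 drops from a triple to a double bond. At the transition state of either path, the reacting atoms form a ring of five atoms.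

From these groups the forecaster reasoned that the ethoxy group would polarise the double bond and leave C3 as the nucleophilic end. It reasoned that C1 would be the electrophilic end of the nitrile imine and N8 its nucleophilic end. The forecaster expected that the main orbital interaction would join C1 to C3 and pair N8 with C5. It thought that the ethoxy group on C5 would stabilise positive charge building in an asynchronous transition state. The forecaster argued that on the rival path the ethyl group on C1 would press against the methyl and ethoxy groups on C5. The forecaster expected that the path forming C1-C3 and N8-C5 would have the lower barrier. The forecaster guessed the size of the gap between the two barriers as well.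

Unless something else is named, an energy here is an electronic energy at ωB97M-V/def2-TZVP on geometries from B3LYP-D3(BJ)/def2-SVP in the gas phase and a barrier is counted from the separated molecules. The blind forecast that the substituted carbon at nitrogen path would have the lower barrier holds: the barrier in electronic energy above the separated molecules at ωB97M-V/def2-TZVP//B3LYP-D3(BJ)/def2-SVP in the gas phase on the substituted carbon at carbon path, 11.8 kcal/mol, is higher than that on the substituted carbon at nitrogen path, 8.3 kcal/mol. On the size of the gap, the blind forecast of 4.0 kcal/mol for the gap by which the substituted carbon at nitrogen path would lie below the other, both barriers taken in electronic energy above the separated molecules at ωB97M-V/def2-TZVP//B3LYP-D3(BJ)/def2-SVP in the gas phase, came out 0.5 kcal/mol too large, which counts as a hit.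

In the calculation, the substituted carbon at nitrogen path is favoured over the substituted carbon at carbon path, of the paths computed. Between the two saddle points, the barrier in electronic energy above the separated molecules at ωB97M-V/def2-TZVP//B3LYP-D3(BJ)/def2-SVP in the gas phase of the substituted carbon at nitrogen path lies 3.5 kcal/mol below that of the substituted carbon at carbon path. A second pair of barriers comes from the geometry calculations themselves: the barrier in electronic energy above the separated molecules at B3LYP-D3(BJ)/def2-SVP in the gas phase on the substituted carbon at nitrogen path, 3.9 kcal/mol, is lower than that on the substituted carbon at carbon path, 6.7 kcal/mol. Turning to the products of the two ring closures, the reaction energy in electronic energy between the separate, relaxed molecules of the two sides at ωB97M-V/def2-TZVP//B3LYP-D3(BJ)/def2-SVP in the gas phase on the substituted carbon at carbon path, -64.1 kcal/mol, is higher than that on the substituted carbon at nitrogen path, -68.5 kcal/mol.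

What sets the two transition states apart? Bond orders are Wiberg bond orders in the IAO basis and charges are IAO charges, at B3LYP-D3(BJ)/def2-SVP. The transition state is early in both paths. The progress of the forming bonds gives a first contrast: the mean share of their change in bond order that the two forming bonds have made at the transition state of the substituted carbon at carbon path, 27%, is larger than that at the transition state of the substituted carbon at nitrogen path, 20%. The balance between the two forming bonds gives a second: the synchronicity at the transition state of the substituted carbon at nitrogen path, 0.71, is smaller than that at the transition state of the substituted carbon at carbon path, 0.94.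

The charges on the reacting atoms come next. For the carbon end of the nitrile imine, the charge on C1 at the transition state of the substituted carbon at carbon path, 0.03 e, and that at the transition state of the substituted carbon at nitrogen path, 0.02 e, are about the same. On the enol ether, the calculation assigns -0.40 e on C3 at the transition state of the substituted carbon at nitrogen path and 0.25 e on C5. The same two carbons on the other path hold -0.35 e on C3 at the transition state of the substituted carbon at carbon path and 0.19 e on C5. At the nitrogen end of the nitrile imine, the charge on N8 at the transition state of the substituted carbon at carbon path, -0.22 e, is more positive than that at the transition state of the substituted carbon at nitrogen path, -0.28 e.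

Does the charge on N8 go along with the barrier in this pair?

In this pair the lower barrier in electronic energy above the separated molecules at ωB97M-V/def2-TZVP//B3LYP-D3(BJ)/def2-SVP in the gas phase goes with the more negative charge on N8 at the transition state.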